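`[CH:9]#[N+:5][S-:3].[CH:8]#[CH:2]>>[cH:9]1[n:5][s:3][cH:2][cH:8]1` and `CC(C)(C)[C:9]#[N+:5][S-:3].[CH:8]#[CH:2]>>CC(C)(C)[c:9]1[n:5][s:3][cH:2][cH:8]1`.

Taken from left to right as drawn, each of the two reactions is a 1,3-dipolar cycloaddition of a nitrile sulfide to an alkyne.

Same in both, the hydrogen member and the tert-butyl member alike: the left-hand side holds two molecules, a nitrile sulfide with the chain C9, N5, S3 and an alkyne with C8 and C2. C9-N5 and C8-C2 are drawn triple there; N5 carries a positive formal charge and S3 a negative one. The right-hand side is one molecule, a five-membered ring running C9, N5, S3, C2, C8 and back to C9, with no formal charges. New on the right-hand side: C9-C8 and S3-C2, two bonds that form. Nothing breaks as drawn; C9-N5 and C8-C2 are ring bonds there. The one group that changes sits on C9: a hydrogen in the hydrogen member, a tert-butyl group in the tert-butyl member. It stands there on both sides, directly on an atom of the new bond C9-C8.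

The same structures, those optimised at B3LYP-D3(BJ)/def2-SVP, are used at both levels; reaction energies are ranked with their signs, the more negative being the lower, and not ranked at 1.0 kcal/mol or less apart; one definition serves both members: right-hand side less left-hand side, taken between the separate, relaxed molecules of the two sides; only the level changes; the reaction energies stay electronic and in the gas phase.

At M06-2X/def2-TZVP the reaction energy of the hydrogen member is -86.7 kcal/mol and that of the tert-butyl member -81.2 kcal/mol, so that the hydrogen member lies 5.5 kcal/mol lower.

The hydrogen member has a reaction energy of -91.6 kcal/mol at ωB97M-V/def2-TZVP, the tert-butyl member one of -86.7 kcal/mol: the hydrogen member is lower in reaction energy by 4.9 kcal/mol.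

On paper, the tert-butyl member's reaction forwards and the hydrogen member's backwards add up to an exchange, whose energy is the tert-butyl member's reaction energy less the hydrogen member's.

Between M06-2X/def2-TZVP and ωB97M-V/def2-TZVP the shifts in reaction energy are -4.9 kcal/mol for the hydrogen member, -5.5 kcal/mol for the tert-butyl member; that takes the difference from +5.5 kcal/mol to +4.9 kcal/mol: a change of 0.6 kcal/mol.

For 434 counted pairs from 325 reactions of the class, 0.2 kcal/mol is the median size of a difference's change, 7.1 kcal/mol that of a reaction energy's shift; in eight pairs out of ten the change is 0.6 kcal/mol or less; a lower member is named at M06-2X/def2-TZVP in 235 pairs; at ωB97M-V/def2-TZVP that member stays lower in 222, gives way in none, and the call is too close in 13; this pair was itself counted for the class.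

For a pair of the class that was not counted, estimate the difference at ωB97M-V/def2-TZVP by the one at M06-2X/def2-TZVP; eight times out of ten the two lie within 0.6 kcal/mol; in 222 of the 235 ranked pairs the lower member stays the same; a difference changes by 0.2 kcal/mol in the median, a reaction energy on its own shifts by 7.1 kcal/mol: at least twice as much; the accuracy of either level is not what these counts test.

In this pair the difference changes by 0.6 kcal/mol, within the rule's 0.6 kcal/mol; and the hydrogen member keeps the lower reaction energy from M06-2X/def2-TZVP to ωB97M-V/def2-TZVP.

How often such an estimate holds was counted on some computed cases of the class; for further cases it may hold less often.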